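Let us put the step on the board: `O=C1CC[N+:2](=[CH2:1])[N-:4]1.C[C:6](CC(F)F)=[O:8]>>C[C@@:6]1(CC(F)F)[N:4]2C(=O)CC[N:2]2[CH2:1][O:8]1`. Two bonds have to be made, C1-O8 and N4-C6. C1-N2 drops to a single bond, and O8-C6 drops to a single bond. The step drawn here, read from left to right, is a 1,3-dipolar cycloaddition of an azomethine imine to a carbonyl group. Partner A is `[CH2:1]=[N+:2]1CCC(=O)[N-:4]1`, which bears C1, N2 and N4, and partner B is `C[C:6](=[O:8])CC(F)F`, which bears C6 and O8.

Now let us look at what sits around the reacting atoms. In partner A, C1 is a methylene end on N2, and N2 carries the formal positive charge. N4 carries the formal negative charge and is bonded to the carbon of the ring carbonyl group. N2 and N4 are neighbours in a five-membered ring. In partner B, C6 is a carbonyl carbon that carries a methyl group and a methylene leading on to a carbon with two fluorine atoms. The product has two five-membered rings that share a nitrogen-nitrogen bond.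

That leaves us with several open questions. How long are the new bonds at the saddle point? How far has each one come? Which partner gives electrons? What does it cost to bring both partners into shape?

We start with the geometry. The optimised transition state, which is exo, has 1.92 Å for C1-O8 and 1.94 Å for N4-C6 at the transition state. For comparison, the finished ring has a C1-O8 distance of 1.42 Å at the product end of the path and an N4-C6 distance of 1.48 Å.

To talk about progress we need our definitions on the board: the charges are IAO charges and the bond orders are of Wiberg's kind, in the IAO basis, at B3LYP-D3(BJ)/def2-SVP. The new bonds stand at a bond order of 0.41 for C1-O8 at the transition state and a bond order of 0.48 for N4-C6. What about the two drawn double bonds? Here we read a bond order of 1.42 for C1-N2 and a bond order of 1.34 for O8-C6. As for the progress of each new bond, C1-O8 has made 43% of its change in bond order, and N4-C6 has made 50% of its change in bond order.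

Where between the two ends of the path does this structure lie? This is a central transition state. Does anything interrupt the path on the way across? In the calculation, the path has a single stage.

Next comes the direction of electron flow. Here partner A has given up 0.16 e of charge at the transition state, and partner B has taken up 0.16 e of charge at the transition state. On partner A we can set C1 with a charge of -0.19 e at the reactant end of the path beside C1 with a charge of -0.03 e at the transition state.

Before any energy goes on the board, we fix the convention: the level is ωB97M-V/def2-TZVP//B3LYP-D3(BJ)/def2-SVP in the gas phase, the energies are given in electronic energy with zero-point energy and a barrier is counted from the complex of the two partners, unless something else is named. What does the bending cost each partner? The electronic distortion energy of partner A at B3LYP-D3(BJ)/def2-SVP in the gas phase, 17.8 kcal/mol, and that of partner B, 17.8 kcal/mol, are about the same. Against that cost we write an electronic interaction energy of -35.9 kcal/mol between the two distorted partners at the transition state at B3LYP-D3(BJ)/def2-SVP in the gas phase.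

How high is the climb, then? The calculation gives a barrier of 18.6 kcal/mol in electronic energy with zero-point energy above the complex of the two partners at ωB97M-V/def2-TZVP//B3LYP-D3(BJ)/def2-SVP in the gas phase. And where does the step end? We close the profile with a -7.5 kcal/mol reaction energy in electronic energy with zero-point energy between the minima at the two ends of the path at ωB97M-V/def2-TZVP//B3LYP-D3(BJ)/def2-SVP in the gas phase.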